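What can be read off the drawings before any number is known? In `C[N:1]=[O:9].C=C[NH2:5]>>C=C[NH:5][N:1](C)[OH:9]` the nitroso compound `C[N:1]=[O:9]` meets the amine `C=C[NH2:5]`. N1-N5 forms, O9-H5 forms and N5-H5 breaks, and the reacting atoms make a ring of four atoms at the transition state. The group that varies sits on N5, an atom that takes part in two of these bonds. In the vinyl member it is a bare ethenyl group. In the but-2-en-2-yl member, `C/C=C(/C)[NH2:5]`, one methyl group stands on the carbon bonded to N5 and another on the remote alkene carbon.

What would one make of that change without a calculation? The forecaster reasoned that N5 attacks N1 with its lone pair while H5 passes to O9. It reasoned that the methyl groups should push electron density toward N5 and should steady the positive charge growing there. The forecaster thought the methyl group next to N5 might get in the way of the groups around N1 and O9. It expected the electronic help to outweigh this, so the but-2-en-2-yl member would have the lower barrier by a small margin.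

A convention is needed before any energy: energies are given in electronic energy at ωB97M-V/def2-TZVP//B3LYP-D3(BJ)/def2-SVP in the gas phase, unless something else is named, and a barrier is counted from the complex of the two partners. On the order of the two members, the blind forecast that the but-2-en-2-yl member would have the lower barrier holds: the barrier in electronic energy above the complex of the two partners at ωB97M-V/def2-TZVP//B3LYP-D3(BJ)/def2-SVP in the gas phase for the vinyl member, 45.4 kcal/mol, is higher than that for the but-2-en-2-yl member, 42.5 kcal/mol. As to the size of the difference, the blind forecast of 1.5 kcal/mol for the gap by which the but-2-en-2-yl member would lie below the other, both barriers taken in electronic energy above the complex of the two partners at ωB97M-V/def2-TZVP//B3LYP-D3(BJ)/def2-SVP in the gas phase, came out 1.4 kcal/mol too small, which counts as a hit. Stated from one member to the other, the barrier in electronic energy above the complex of the two partners at ωB97M-V/def2-TZVP//B3LYP-D3(BJ)/def2-SVP in the gas phase of the but-2-en-2-yl member lies 2.9 kcal/mol below that of the vinyl member.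

How far has each bond come at the saddle point? For that question, bond orders are Wiberg bond orders in the IAO basis and charges are IAO charges, at B3LYP-D3(BJ)/def2-SVP. The bond at the substituted atom comes up at once: at the transition state of the vinyl member, N1-N5 is further along than O9-H5, and at the transition state of the vinyl member, N5-H5 is less advanced than N1-N5. For the hydrogen transfer, N5-H5 and O9-H5 are about equally far along at the transition state of the vinyl member. Turning to the other member, at the transition state of the but-2-en-2-yl member, N1-N5 is further along than O9-H5, and at the transition state of the but-2-en-2-yl member, N5-H5 is less advanced than N1-N5. Its hydrogen transfer is next: at the transition state of the but-2-en-2-yl member, N5-H5 and O9-H5 are about equally far along. Along the path, the transition state is central in both members.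

Which quantities stay put between the members? The calculation finds that the two members are about the same in the mean share of their change in bond order that the three forming and breaking bonds have made, the charge on H5, the charge on N1 and the synchronicity, all at the transition state. Where do the charges differ? At the substituted nitrogen, the charge on N5 at the transition state of the vinyl member, -0.23 e, is more negative than that at the transition state of the but-2-en-2-yl member, -0.20 e. At the oxygen that receives H5, the charge on O9 at the transition state of the but-2-en-2-yl member, -0.63 e, is more negative than that at the transition state of the vinyl member, -0.60 e.

Where does the step end? In the computed energies, the reaction energy in electronic energy between the minima at the two ends of the path at ωB97M-V/def2-TZVP//B3LYP-D3(BJ)/def2-SVP in the gas phase for the vinyl member, -1.5 kcal/mol, and that for the but-2-en-2-yl member, -0.9 kcal/mol, are about the same.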